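The forecaster saw the structures, the list of bonds that change, the level and the medium, and it saw no number of the calculation: no distance, no charge, no energy. We start from the same drawing: `C#C[C@H:5]([OH:1])[CH2:6]O>>[H][H].C#C[C:5](=[O:1])[CH2:6]O`. C5 carries the alkyne, H5 and the hydroxyl oxygen O1 with its H1, and its neighbour C6 carries H6 and a second hydroxyl group. Reading across the arrow, we see three bonds break, C6-H6, C5-H5 and O1-H1, and two new bonds form, H6-H1 and C6-H5, while C5-O1 rises to a double bond.

Let us retrace the reasoning on the board. The forecaster reasoned that three strong bonds would have to break in a single pass. It reasoned that H1 and H6 would have to pair up from positions far apart. H5 would have to cross the carbon-carbon bond during the same event. The forecaster expected the alkynyl group on C5 to help a little. The forecaster concluded that the step would be costly even so. The forecaster pictured the shift of H5 as midway at the saddle point. It reasoned that C6-H6 would be more extended than C6-H5 because H6 would have to stand clear of carbon before bonding to H1. The forecaster assumed that bonds would form and break roughly synchronously, and that the transition state would lie centrally between reactant and product.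

Now we open the computed structures. Take H6 on C6: the starting structure has a C6-H6 distance of 1.11 Å at the reactant end of the path, and the saddle point has a C6-H6 distance of 2.09 Å at the transition state. The forecast of 1.45 Å for C6-H6 came out 0.64 Å too short.

Next we look at H5 and its new partner. The product has a C6-H5 distance of 1.11 Å at the product end of the path, and the saddle point has a C6-H5 distance of 1.88 Å at the transition state. The forecast of 1.35 Å for C6-H5 came out 0.53 Å too short.

For the hydroxyl hydrogen, the calculation has an O1-H1 distance of 0.97 Å at the reactant end of the path and an O1-H1 distance of 1.64 Å at the transition state. The carbon that gives up H5 has a C5-H5 distance of 1.10 Å at the reactant end of the path and a C5-H5 distance of 1.15 Å at the transition state. The departing pair shows an H6-H1 distance of 0.84 Å and an H6-H1 distance of 0.76 Å at the product end of the path.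

How far has each bond come? By bond order is meant the Wiberg bond order in the IAO basis, by charge the IAO charge, at B3LYP-D3(BJ)/def2-SVP. At the saddle point we read H6-H1 with a bond order of 0.76 at the transition state, C6-H6 with a bond order of 0.15 and O1-H1 with a bond order of 0.18. Beside them stand C6-H5 with a bond order of 0.12, C5-H5 with a bond order of 0.74 and C5-O1 with a bond order of 1.22. On the scale of each bond's own change, C6-H6 stands at 85% of its change in bond order, and C6-H5 stands at 13% of its change in bond order. The bond changes are thus less synchronous than the forecaster assumed, and the shift of H5 falls short of the midway point it pictured. Across the whole set, the several forming and breaking bonds have made 54% of their change in bond order on average. The blind forecast that the transition state would be central holds: the saddle point is central.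

As for the sequence, along the path C6-H6 changes before C6-H5, and along the path O1-H1 changes before C5-H5. The path has a single stage.

We can also follow the charge on the departing pair. The hydroxyl hydrogen goes from H1 with a charge of 0.34 e at the reactant end of the path to H1 with a charge of 0.09 e at the transition state. Its partner goes from H6 with a charge of 0.10 e at the reactant end of the path to H6 with a charge of -0.10 e at the transition state.

That leaves the energies. What follows is electronic energy at M06-2X/def2-TZVP on geometries from B3LYP-D3(BJ)/def2-SVP in the gas phase wherever nothing else is named, with each barrier counted from the minimum at the reactant end of the path. For the whole step we have a reaction energy in electronic energy between the minima at the two ends of the path at M06-2X/def2-TZVP//B3LYP-D3(BJ)/def2-SVP in the gas phase that comes to 24.8 kcal/mol.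

The saddle point remains. In the calculation, the barrier in electronic energy above the minimum at the reactant end of the path in the gas phase, always with the saddle point and the minima on both sides as optimised at B3LYP-D3(BJ)/def2-SVP, comes to 87.7 kcal/mol at B3LYP-D3(BJ)/def2-SVP, 94.8 kcal/mol at ωB97M-V/def2-TZVP and 98.2 kcal/mol at M06-2X/def2-TZVP. The blind forecast of 95.0 kcal/mol for the barrier in electronic energy above the minimum at the reactant end of the path at M06-2X/def2-TZVP//B3LYP-D3(BJ)/def2-SVP in the gas phase came out 3.2 kcal/mol too low.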